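Let us begin with the ring of five reacting atoms at the saddle point of `CC(=O)[N-:9]/[N+:8](C)=[N:7]/C.CC[C:3]#[C:2]C>>CC[C:3]1=[C:2](C)[N:9](C(C)=O)[N:8](C)[N:7]1C`. Reading round it on the board, we have N7, N8 and N9 from the chain of `C/[N:7]=[N+:8](\C)[N-:9]C(C)=O`, then C2 and C3 from `C[C:2]#[C:3]CC`. N7 carries a methyl group, as does N8, and N9 carries the acetyl group; C3 carries the ethyl group and C2 a methyl group. Two bonds form, N7-C3 and N9-C2, while N7-N8 drops to a single bond and C2-C3 drops from a triple to a double bond. As drawn, from left to right, this step is a 1,3-dipolar cycloaddition of an azimine to an alkyne.

The saddle point and the minima on both sides are optimised at B3LYP-D3(BJ)/def2-SVP, and every other level we write up here is a single point on those structures. Three questions stay open. How high is the barrier at each level? What does each level give for the energy of the whole step? How far does each barrier stand from the one at the geometry's own level?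

Our convention comes next: barriers are counted from the separated molecules; unless something else is named they are given in electronic energy, in the gas phase, at B3LYP-D3(BJ)/def2-SVP. For this saddle point, the calculation gives a 6.4 kcal/mol barrier in electronic energy above the separated molecules at B3LYP-D3(BJ)/def2-SVP in the gas phase. Keeping those structures, we write down a 6.1 kcal/mol barrier in electronic energy above the separated molecules at PBE0-D3(BJ)/def2-SVP//B3LYP-D3(BJ)/def2-SVP in the gas phase. The entry beside it carries an 11.2 kcal/mol barrier in electronic energy above the separated molecules at PBE0-D3(BJ)/def2-TZVP//B3LYP-D3(BJ)/def2-SVP in the gas phase. Then we note a 14.4 kcal/mol barrier in electronic energy above the separated molecules at M06-2X/def2-TZVP//B3LYP-D3(BJ)/def2-SVP in the gas phase. The final column on the board holds a 15.0 kcal/mol barrier in electronic energy above the separated molecules at ωB97X-D/def2-TZVP//B3LYP-D3(BJ)/def2-SVP in the gas phase.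

Now the product side of the step. In `CC[C:3]1=[C:2](C)[N:9](C(C)=O)[N:8](C)[N:7]1C` the atoms N7, N8, N9, C2 and C3 stand in one five-membered ring, with the acetyl group on N9. We begin this row with a reaction energy in electronic energy between the separate, relaxed molecules of the two sides at B3LYP-D3(BJ)/def2-SVP in the gas phase that comes to -60.7 kcal/mol. Beside it stands a reaction energy in electronic energy between the separate, relaxed molecules of the two sides at PBE0-D3(BJ)/def2-SVP//B3LYP-D3(BJ)/def2-SVP in the gas phase that comes to -68.7 kcal/mol. The next entry has a reaction energy in electronic energy between the separate, relaxed molecules of the two sides at PBE0-D3(BJ)/def2-TZVP//B3LYP-D3(BJ)/def2-SVP in the gas phase that comes to -60.2 kcal/mol. After that we write a reaction energy in electronic energy between the separate, relaxed molecules of the two sides at M06-2X/def2-TZVP//B3LYP-D3(BJ)/def2-SVP in the gas phase that comes to -56.5 kcal/mol. The board closes this row with a reaction energy in electronic energy between the separate, relaxed molecules of the two sides at ωB97X-D/def2-TZVP//B3LYP-D3(BJ)/def2-SVP in the gas phase that comes to -58.5 kcal/mol.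

Now we set each barrier against the one at the geometry's own level, in the same order. Set against B3LYP-D3(BJ)/def2-SVP, PBE0-D3(BJ)/def2-SVP//B3LYP-D3(BJ)/def2-SVP moves the barrier, counted from the separated molecules, by 0.3 kcal/mol, which counts as about the same, both in electronic energy in the gas phase. Moving along the board, set against B3LYP-D3(BJ)/def2-SVP, PBE0-D3(BJ)/def2-TZVP//B3LYP-D3(BJ)/def2-SVP raises the barrier, counted from the separated molecules, by 4.8 kcal/mol, both in electronic energy in the gas phase. At the next column, set against B3LYP-D3(BJ)/def2-SVP, M06-2X/def2-TZVP//B3LYP-D3(BJ)/def2-SVP raises the barrier, counted from the separated molecules, by 8.0 kcal/mol, both in electronic energy in the gas phase. For the remaining entry, set against B3LYP-D3(BJ)/def2-SVP, ωB97X-D/def2-TZVP//B3LYP-D3(BJ)/def2-SVP raises the barrier, counted from the separated molecules, by 8.6 kcal/mol, both in electronic energy in the gas phase.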